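`CC(C)O[C:7](=[O:3])[CH:8]=[C:4]=[O:2].C[C:5]#[CH:6]>>CC(C)O[c:7]1[o:3][cH:6][c:5](C)[c:4](=[O:2])[cH:8]1`

`c1cc([C:7]([CH:8]=[C:4]=[O:2])=[O:3])ccn1.C[C:5]#[CH:6]>>C[c:5]1[c:4](=[O:2])[cH:8][c:7](-c2ccncc2)[o:3][cH:6]1`

The two reactions drawn here belong to one class: read from left to right, each is a [4+2] cycloaddition of an alpha-oxoketene with an alkyne to a 4H-pyran-4-one.

Only the group on C7 changes. The isopropoxy member carries an isopropoxy group there, bonded through its oxygen, and the 4-pyridyl member carries a pyridine ring, bonded through the carbon opposite its nitrogen. In both members, one partner is a ketene: C4 is double-bonded to O2 and to C8, and C8 carries one hydrogen and is bonded to C7, the carbonyl carbon that holds O3. The other partner is propyne, with the methyl group on C5 and the terminal hydrogen on C6. Two bonds form in both reactions, O3-C6 and C4-C5, and no bond breaks. Along the new ring, O3-C7 drops to a single bond, C7-C8 rises to a double bond, C8-C4 drops to a single bond, and the C6-C5 triple bond of propyne is a double bond in the product. The changed group stands on C7, which forms neither new bond. C7 is bonded to O3, so the group sits next to a reacting atom. Each product is a six-membered ring holding one oxygen and a ketone. In both, C4 is the ketone carbon, C5 carries the methyl group and C7 carries the group that differs.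

The zero of both barriers is the separated molecules; no structure is optimised anew for either level: the geometries are those of B3LYP-D3(BJ)/def2-SVP; no lower barrier is named where the two lie within 1.0 kcal/mol; the kind of energy and the medium stay the same throughout: electronic energy, in the gas phase.

For the isopropoxy member the barrier at M06-2X/def2-TZVP is 28.5 kcal/mol, for the 4-pyridyl member it is 25.1 kcal/mol; the gap is 3.4 kcal/mol, and the lower barrier is the 4-pyridyl member's.

The isopropoxy member comes to a barrier of 27.4 kcal/mol at ωB97M-V/def2-TZVP, the 4-pyridyl member to one of 24.2 kcal/mol; the 4-pyridyl member's is the lower by 3.2 kcal/mol.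

The barriers move by -1.1 kcal/mol for the isopropoxy member and by -0.9 kcal/mol for the 4-pyridyl member between M06-2X/def2-TZVP and ωB97M-V/def2-TZVP; with its sign, as the 4-pyridyl member's barrier less the isopropoxy member's, the gap reads -3.4 kcal/mol and then -3.2 kcal/mol: a move of 0.2 kcal/mol.

Among 333 counted pairs that 229 reactions of the class form, a gap moves by 0.3 kcal/mol in the median where a barrier moves by 0.9 kcal/mol (sizes alone), and by 0.5 kcal/mol or less in eight pairs of ten; where the gap is called at M06-2X/def2-TZVP, in 231 pairs, the order holds at ωB97M-V/def2-TZVP in 212, turns in none and is too close to call in 19; this pair is among those counted.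

Should a further pair of this class come up, the gap at ωB97M-V/def2-TZVP is estimated as the gap at M06-2X/def2-TZVP, plus or minus 0.5 kcal/mol in eight cases of ten; a barrier by itself moves by 0.9 kcal/mol in the median, at least twice as far as a gap (0.3 kcal/mol); how true either level is lies outside these numbers.

The gap of this pair moves by 0.2 kcal/mol, which lies within the 0.5 kcal/mol that covers eight cases of ten; and the order stands: the lower barrier is the 4-pyridyl member's at M06-2X/def2-TZVP and at ωB97M-V/def2-TZVP.

How often such an estimate holds was counted on some computed cases of the class; for further cases it may hold less often.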